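Which bonds change in the step `O=C(N(c1c(Nc2c3c([nH]n2)ccc(c3)O[C@@H](c2c(cncc2Cl)Cl)C)c(F)cc([c:1]1)N1CCN(CC1)C)C[CH:8]=[CH2:7])C=C>>C1CN(CCN1C)c1cc(F)c(Nc2c3c([nH]n2)ccc(c3)O[C@H](C)c2c(Cl)cncc2Cl)c2[c:1]1[C@@H:8](CN2C(=O)C=C)[CH2:7]`, what does its transition state look like, and how high is its barrier?

C8-C1 has to form, and no bond has to break as drawn. C7-C8 becomes a single bond. The reaction is a five-membered ring closure by an aryl radical on an allyl group.

In the reactant, C1 is the ring carbon that carries the radical, with no hydrogen on it. One neighbour of C1 bears the methylpiperazine ring, and the other bears the amide nitrogen. That nitrogen holds the allyl group, in which C8 is the inner alkene carbon and C7 the terminal methylene. The same nitrogen also holds an acryloyl group, whose alkene is untouched in the drawn product. So C1 bonds to the inner alkene carbon, and in the product the radical stands on C7, a methylene group attached to the new stereocentre C8.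

How close are C8 and C1 at the transition state? And how does C7-C8 there compare with the same bond in the reactant and in the product?

The optimised transition state has C8-C1 of length 2.26 Å in the transition state, alongside C7-C8 measuring 1.35 Å at the saddle. The structures on either side of it have C7-C8 of length 1.33 Å at the path's start and C7-C8 measuring 1.49 Å at the product end. The new ring of the product has C8-C1 at 1.54 Å at the product end of the path.

How high is this transition state, and where does the step finish? On the energies, barriers count from the minimum on the reactant side, in gas-phase electronic energy. Both geometries and energies are those of a neural network potential, OrbMol v2. The step has a 2.4 kcal/mol barrier. It finishes with a -28.9 kcal/mol reaction energy, from the first minimum to the last. The barrier rests on one initial conformer. The potential imitates ωB97M-V/def2-TZVPD.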